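`CO[B:7](OC)[CH2:1][CH:3]=[CH2:8].N#C[C:6](C#N)=[O:5]`

Two methoxy groups and an allyl group sit on the boron atom B7 of `[CH2:8]=[CH:3][CH2:1][B:7](OC)OC`. The allyl group is attached through C1, and its double bond joins C3 to the terminal carbon C8. In `N#C[C:6](=[O:5])C#N` the carbonyl carbon C6 bears two cyano groups and is double-bonded to O5. The step as drawn is `CO[B:7](OC)[CH2:1][CH:3]=[CH2:8].N#C[C:6](C#N)=[O:5]>>CO[B:7](OC)[O:5][C:6](C#N)(C#N)[CH2:8][CH:3]=[CH2:1]`. As drawn, from left to right, this step is an allylboration of a ketone with two like groups, in which the allyl group passes to the carbonyl carbon over a ring of six as boron passes to oxygen, giving a boron alkoxide.

Read off the drawing, C8-C6 forms, B7-O5 forms and C1-B7 breaks. C3-C1 rises to a double bond, while C8-C3 and O5-C6 each drop to a single bond. At the transition state the reacting atoms B7, C1, C3, C8, C6 and O5 form a ring of six atoms, in a chair.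

What one would expect from the structures alone can be set out before any number. The forecaster reasoned that the three bond changes belong to a single event with no intermediate, and that the path would run in one stage. The two cyano groups should make C6 hungry for C8, and they should lower the barrier against that of an ordinary ketone. They should also weaken the pull of O5 toward boron, but the forecaster judged that the gain at carbon would outweigh this loss. The methoxy groups on B7 should soften its acidity and should add modestly to the cost. The forecaster pictured the boron-oxygen contact as the entry point and expected B7-O5 to change before C8-C6. The forecaster reasoned that the reactive carbonyl and the exchange of a weaker boron-carbon bond for a strong boron-oxygen bond would place the transition state early.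

What follows is electronic energy at B3LYP-D3(BJ)/def2-SVP in the gas phase wherever nothing else is named, with each barrier counted from the complex of the two partners. By bond order is meant the Wiberg bond order in the IAO basis, by charge the IAO charge.

Take the atoms B7 and O5 on the climb: at 24% of the stretch of the path in which the bonds change the electronic energy at B3LYP-D3(BJ)/def2-SVP in the gas phase is 7.1 kcal/mol above the complex of the two partners, with C8-C6 at 2.56 Å (bond order 0.13), B7-O5 at 1.96 Å (0.28), C1-B7 at 1.65 Å (0.82).

Where does the transition state lie? The transition state lies at 38% of the stretch of the path in which the bonds change. How high does it stand? On the same geometry the climb comes out as a 13.3 kcal/mol barrier in electronic energy above the complex of the two partners at ωB97M-V/def2-TZVP//B3LYP-D3(BJ)/def2-SVP in the gas phase. The path itself has a 9.1 kcal/mol barrier in electronic energy above the complex of the two partners at B3LYP-D3(BJ)/def2-SVP in the gas phase. The blind forecast of 12.0 kcal/mol for the barrier in electronic energy above the complex of the two partners at B3LYP-D3(BJ)/def2-SVP in the gas phase was 2.9 kcal/mol too high. On position, the blind forecast that the transition state would be early holds: the three forming and breaking bonds have made 30% of their change in bond order at the transition state, on average: by that measure (under 40% early, over 60% late) it is early; where it lies on the way, in per cent of the stretch, is another measure.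

Do the bonds change together or one after the other? The blind forecast that the path would run in one stage holds: along the path the bonds change in one stage. The forecast that B7-O5 would change before C8-C6 along the path has the numbers leaning for it: the bond orders put B7-O5 ahead, though the lead is not wide enough on every measure for a firm call.

Turn now to C1-B7 and the atoms it joins: at 77% of the stretch of the path in which the bonds change the electronic energy at B3LYP-D3(BJ)/def2-SVP in the gas phase is 11.2 kcal/mol below the complex of the two partners, with C8-C6 at 1.81 Å (bond order 0.76), B7-O5 at 1.44 Å (0.91), C1-B7 at 2.13 Å (0.21).

The point at 77% of that stretch is not the path's end: its energy stands 26.3 kcal/mol above the minimum at the product end of the path. For the whole step the calculation finds a reaction energy of -37.5 kcal/mol in electronic energy between the minima at the two ends of the path at B3LYP-D3(BJ)/def2-SVP in the gas phase.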